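The forecaster reasoned from one drawing and began with the nitrile oxide in it: `O=C1CC[C@@H](C(=O)NC[CH:8]=[CH2:1])N1.Fc1ccc([C:2]#[N+:9][O-:7])cc1>>O=C1CC[C@@H](C(=O)NC[C@@H:8]2[CH2:1][C:2](c3ccc(F)cc3)=[N:9][O:7]2)N1`. The forecaster was shown the drawings, the changing bonds, the method and the questions, and no number. The reaction is a cycloaddition of a nitrile oxide to a terminal alkene. On the right of the drawing, C1 is bonded to C2, C8 is bonded to O7, and these atoms close a five-membered ring with N9.

How long should the two forming bonds be at the transition state? The forecaster reasoned that a linear, high-energy dipole should make the step strongly exothermic. It concluded that the transition state should come early and that both forming bonds should remain long.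

Which of the two should be the shorter? The forecaster expected C1-C2 to be the shorter bond. It pictured the terminal carbon C1 as open and the dipole carbon C2 as carrying the larger frontier orbital coefficient. The forecaster expected C8-O7 to remain longer, held back by the substituent on C8 and by the more diffuse approach of the oxygen.

How high should the barrier be? The forecaster judged the alkene unactivated, since the amide should be insulated from it by a methylene group. It reasoned that bending the linear dipole should make up much of the intrinsic cost. It expected the para-fluorophenyl group to change the barrier only slightly. The forecaster began from its estimate for a simple terminal alkene and then looked at the flexible substrate. It argued that the amide and lactam groups could contact the developing negative oxygen or the aryl ring. It expected such contacts to stabilize the transition state and to offset part of the cost of organizing the chain. It concluded that the barrier should come out below its estimate for the simple alkene.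

What do the energies of the step come to? The origin of the energies and structures is OrbMol v2, a neural network potential. The potential imitates ωB97M-V with def2-TZVPD. A small network trained on like steps at the potential's target DFT level corrected geometries and energies alike. Gas-phase electronic energy is meant, measured from the separated molecules. The step as drawn has an energy of reaction of -56.9 kcal/mol between the isolated, relaxed molecules of the two sides. For the transition state, the computation returns a barrier that comes to 7.5 kcal/mol. The blind guess of 9.0 kcal/mol for the barrier lay 1.5 kcal/mol too high. The barrier is that of a single starting conformer.

What do the bonds look like at the saddle point? Bond orders (Wiberg) and charges are those of GFN2-xTB. The two new bonds appear as C1-C2 with a bond order of 0.26 at the saddle and C8-O7 with a bond order of 0.18. The same saddle point has C1-C8 with a bond order of 1.70, C2-N9 with a bond order of 2.06 and N9-O7 with a bond order of 1.37.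

And the lengths of the new bonds? For the carbon-carbon bond, the optimised structures have a C1-C2 separation of 1.51 Å at the product end and a C1-C2 distance of 2.19 Å in the transition structure. The guess of 2.25 Å for C1-C2 lay 0.06 Å too long.

The carbon-oxygen bond comes next, and the computed structures give C8-O7 measuring 1.45 Å at the end of the path and a C8-O7 distance of 2.29 Å at the saddle point. The guess of 2.40 Å for C8-O7 came out 0.11 Å too long. A hydrogen bond that is not drawn joins a hydrogen on nitrogen of the substrate to O7 at the start.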